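Begin with the frontier orbitals of the two molecules in this step, `[CH:6]#[N+:3][S-:5].Fc1ccc([CH:7]=[O:8])cc1>>Fc1ccc([C@H:7]2[S:5][N:3]=[CH:6][O:8]2)cc1`. Partner A is `[CH:6]#[N+:3][S-:5]`, which bears N3, S5 and C6, and partner B is `[O:8]=[CH:7]c1ccc(F)cc1`, which bears C7 and O8. For partner A you have the HOMO of partner A at -6.3 eV at B3LYP-D3(BJ)/def2-SVP and the LUMO of partner A at -0.7 eV at B3LYP-D3(BJ)/def2-SVP. Partner B has the HOMO of partner B at -7.2 eV at B3LYP-D3(BJ)/def2-SVP and the LUMO of partner B at -2.0 eV at B3LYP-D3(BJ)/def2-SVP. Which filled orbital lies closer to the other molecule's empty one? The gap from the HOMO of partner B to the LUMO of partner A at B3LYP-D3(BJ)/def2-SVP, 6.6 eV, is larger than the gap from the HOMO of partner A to the LUMO of partner B at B3LYP-D3(BJ)/def2-SVP, 4.3 eV.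

As drawn, from left to right, this step is a 1,3-dipolar cycloaddition of a nitrile sulfide to a carbonyl group.

Now read the drawing with me. C6 carries one hydrogen and a triple bond to N3, and N3 carries S5. In partner B, C7 is the carbonyl carbon, with a double bond to O8, a hydrogen and a para-fluorophenyl group. What has to happen? Two bonds form, C6-O8 and S5-C7. O8-C7 drops to a single bond, and C6-N3 is drawn double in the product. The product holds a five-membered ring.

Turn to the transition state, and note that by bond order is meant the Wiberg bond order in the IAO basis, by charge the IAO charge, at B3LYP-D3(BJ)/def2-SVP. How long are the new bonds there? The optimised saddle point has 1.90 Å for C6-O8 and 2.70 Å for S5-C7 at the transition state. The path ends with a C6-O8 distance of 1.35 Å at the product end of the path and an S5-C7 distance of 1.88 Å. And the bond orders? At the saddle point you find a C6-O8 bond order of 0.36 at the transition state and an S5-C7 bond order of 0.30. The two old bonds stand at a C6-N3 bond order of 2.26 and an O8-C7 bond order of 1.51.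

How far has each new bond come? C6-O8 has covered 33% of the way to its product bond order, and S5-C7 has covered 31% of the way to its product bond order. At the transition state, C6-O8 and S5-C7 are about equally far along. Where does that put the saddle point? On average the two forming bonds stand at 32% of their change in bond order at the transition state, and the saddle point is early. Is there an intermediate on the way? The path runs in one stage.

Does charge shift at the reacting atoms? The path starts with S5 with a charge of -0.09 e at the reactant end of the path and then has S5 with a charge of -0.02 e at the transition state. At the other end of the same new bond, it starts with C7 with a charge of 0.25 e at the reactant end of the path and then has C7 with a charge of 0.18 e at the transition state.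

Now the energies: energies are given in free energy (harmonic, 1 atm) at ωB97M-V/def2-TZVP//B3LYP-D3(BJ)/def2-SVP in the gas phase and a barrier is counted from the complex of the two partners, unless something else is named. How high is the climb? The calculation gives a barrier that comes to 16.1 kcal/mol above the complex of the two partners, in free energy (harmonic, 1 atm) at ωB97M-V/def2-TZVP//B3LYP-D3(BJ)/def2-SVP in the gas phase.

What does it cost to bend each partner into shape? The electronic distortion energy of partner B at B3LYP-D3(BJ)/def2-SVP in the gas phase, 3.8 kcal/mol, is smaller than that of partner A, 17.9 kcal/mol. The 17.9 kcal/mol of electronic energy to distort partner A, the 3.8 kcal/mol of electronic energy to distort partner B and the electronic interaction energy of -18.0 kcal/mol between them add up to the barrier of 3.7 kcal/mol in electronic energy above the separated molecules at B3LYP-D3(BJ)/def2-SVP in the gas phase.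

And where does the step end? The calculation closes it with a reaction energy that comes to -26.4 kcal/mol between the minima at the two ends of the path, in free energy (harmonic, 1 atm) at ωB97M-V/def2-TZVP//B3LYP-D3(BJ)/def2-SVP in the gas phase.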